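`CC(C)[N:7]=[N+:9]=[N-:2].FC(F)C[C:8]#[CH:5]`

Today we change one thing only: the group on N7. Four groups are tried there, isopropyl, methoxymethyl, methyl and tert-butyl, and everything else stays put. Here is the isopropyl case as a reaction, with its labels: `CC(C)[N:7]=[N+:9]=[N-:2].FC(F)C[C:8]#[CH:5]>>CC(C)[n:7]1[n:9][n:2][c:8](CC(F)F)[cH:5]1`. You see two molecules going in and one coming out. What happens to them? Two bonds form, N7-C5 and N2-C8, and no bond breaks. The three nitrogen atoms N7, N9 and N2 stay joined in a chain, the carbon atoms C5 and C8 stay joined to each other, and the new bonds tie the ends of the chain to that carbon pair. The product `CC(C)[n:7]1[cH:5][c:8](CC(F)F)[n:2][n:9]1` is a ring of five atoms, in the order N7, N9, N2, C8, C5. All four members do this, and in each of them the reacting atoms form a ring of five atoms at the transition state as well.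

One partner is common to all four. It is `[CH:5]#[C:8]CC(F)F`, with a hydrogen on C5 and, on C8, a methylene group that ends in a carbon with two fluorine atoms. The other partner is where the members part ways: isopropyl in `CC(C)[N:7]=[N+:9]=[N-:2]`, methoxymethyl in `COC[N:7]=[N+:9]=[N-:2]`, methyl in `C[N:7]=[N+:9]=[N-:2]` and tert-butyl in `CC(C)(C)[N:7]=[N+:9]=[N-:2]`. Where does the change sit relative to the reacting atoms? Right on one of them. N7 bears the group, and N7 is the atom that takes the new bond to C5. In the product ring, C5 stands between N7 and C8, with a group on each of those two neighbours. N2, at the other end of the chain, bears no group in any member.

How can you sort the four by the drawing alone? Look at the carbon atom bonded to N7. In the methyl member that carbon bears three hydrogen atoms. In the methoxymethyl member it bears two hydrogen atoms and an oxygen atom, and that oxygen bears a methyl group. In the isopropyl member it bears two methyl groups and one hydrogen, and in the tert-butyl member three methyl groups and no hydrogen. That gives you two groupings. Methyl, isopropyl and tert-butyl consist of carbon and hydrogen alone, and methoxymethyl is the one member with an oxygen atom. Then again, isopropyl and tert-butyl branch at the carbon on N7, and methyl and methoxymethyl do not.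

Three questions are open. How high is the barrier for each group? Does another quantity change from member to member along with it? And what does the saddle point look like at the two new bonds?

Let us take the energies now. Unless the sentence names something else, read every energy as electronic energy at ωB97M-V/def2-TZVP on geometries from B3LYP-D3(BJ)/def2-SVP in the gas phase and every barrier as measured from the separated molecules.

How high is the climb? In rising order of the barrier in electronic energy above the separated molecules at ωB97M-V/def2-TZVP//B3LYP-D3(BJ)/def2-SVP in the gas phase: the methoxymethyl member, 19.0 kcal/mol, and the isopropyl member, 19.1 kcal/mol, and the methyl member, 19.2 kcal/mol, and the tert-butyl member, 19.3 kcal/mol, about the same. Across the four groups the calculation gives a range of 0.3 kcal/mol between the lowest and the highest value of the barrier in electronic energy above the separated molecules at ωB97M-V/def2-TZVP//B3LYP-D3(BJ)/def2-SVP in the gas phase in the series.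

Now one other quantity, the reaction energy. What does each member give on going from the separate molecules to the ring? You find a reaction energy of -76.8 kcal/mol in electronic energy between the separate, relaxed molecules of the two sides at ωB97M-V/def2-TZVP//B3LYP-D3(BJ)/def2-SVP in the gas phase for the isopropyl member. Beside it stands a reaction energy of -76.1 kcal/mol in electronic energy between the separate, relaxed molecules of the two sides at ωB97M-V/def2-TZVP//B3LYP-D3(BJ)/def2-SVP in the gas phase for the methoxymethyl member. Next comes a reaction energy of -77.2 kcal/mol in electronic energy between the separate, relaxed molecules of the two sides at ωB97M-V/def2-TZVP//B3LYP-D3(BJ)/def2-SVP in the gas phase for the methyl member. And you complete the set with a reaction energy of -76.2 kcal/mol in electronic energy between the separate, relaxed molecules of the two sides at ωB97M-V/def2-TZVP//B3LYP-D3(BJ)/def2-SVP in the gas phase for the tert-butyl member.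

Next, the saddle point itself. Bond orders are Wiberg bond orders in the IAO basis and charges are IAO charges, at B3LYP-D3(BJ)/def2-SVP. With that settled, how far have N7-C5 and N2-C8 come? The transition state is early in all four members. At the transition state of the isopropyl member, N7-C5 and N2-C8 are about equally far along, and on average the two forming bonds stand at 22% of their change in bond order at the transition state of the isopropyl member. Turning to the methoxymethyl group, N7-C5 and N2-C8 are about equally far along at the transition state of the methoxymethyl member, and on average the two forming bonds stand at 22% of their change in bond order at the transition state of the methoxymethyl member. Take the methyl group: N7-C5 and N2-C8 are about equally far along at the transition state of the methyl member, and on average the two forming bonds stand at 22% of their change in bond order at the transition state of the methyl member. With the tert-butyl group on N7, on average the two forming bonds stand at 22% of their change in bond order at the transition state of the tert-butyl member, and at the transition state of the tert-butyl member, N7-C5 and N2-C8 are about equally far along.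

How evenly do the two bonds change? The calculation assigns a synchronicity of 0.95 at the transition state of the isopropyl member and a synchronicity of 0.96 at the transition state of the methoxymethyl member. The remaining two groups come with a synchronicity of 0.97 at the transition state of the methyl member and a synchronicity of 0.98 at the transition state of the tert-butyl member.

One quantity is left, the charge on the nitrogen atoms at the ends of the chain. What does the atom bearing the group look like? The calculation finds N7 with a charge of -0.19 e at the transition state of the isopropyl member and N7 with a charge of -0.22 e at the transition state of the methoxymethyl member. The remaining two show N7 with a charge of -0.19 e at the transition state of the methyl member and N7 with a charge of -0.20 e at the transition state of the tert-butyl member. At the other end of the chain you meet N2 with a charge of -0.20 e at the transition state of the isopropyl member and N2 with a charge of -0.18 e at the transition state of the methoxymethyl member. The set ends with N2 with a charge of -0.19 e at the transition state of the methyl member and N2 with a charge of -0.20 e at the transition state of the tert-butyl member.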